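How high is the barrier of this step, when I keep meeting several numbers for one saddle point?

Start with the drawing, `O=C1CC[N+:6](=[CH2:3])[N-:1]1.CCO[C:9](C)=[CH2:4]>>CCO[C@@:9]1(C)[CH2:3][N:6]2CCC(=O)[N:1]2[CH2:4]1`. In the left-hand molecule, N6 carries the methylene carbon C3 through a double bond and bears a formal positive charge. N1 is bonded to N6, bears the formal negative charge and is attached to the carbonyl carbon of a five-membered ring. In the right-hand molecule, the terminal methylene carbon C4 is double-bonded to C9, and C9 bears an ethoxy group and a methyl group. C3-C9 forms and N1-C4 forms. C3-N6 drops to a single bond, and C9-C4 drops to a single bond.

The step drawn here, read from left to right, is a 1,3-dipolar cycloaddition of an azomethine imine to an alkene.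

The forecaster reasoned that C3 would be the electrophilic end of the left-hand molecule and N1 its nucleophilic end. It argued that the ethoxy group should make C4 the nucleophilic carbon of the alkene. It reasoned that the natural pairing would put C4 onto C3. The forecaster argued that joining C3 to C9 and N1 to C4 should work against the polarisation of the alkene. It also expected a cost from building a quaternary carbon at C9. The forecaster expected a barrier above those of matched pairs. For the overall energy, the forecaster reasoned that two new sigma bonds would bring a large net gain. It expected part of that gain to be spent on lost delocalisation and conjugation and on the quaternary carbon. The forecaster expected a strongly exothermic step all the same.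

For the numbers that follow, the level is ωB97M-V/def2-TZVP//B3LYP-D3(BJ)/def2-SVP in the gas phase, the energies are given in electronic energy and a barrier is counted from the separated molecules, unless something else is named. The calculation gives a barrier of 19.2 kcal/mol at ωB97M-V/def2-TZVP//B3LYP-D3(BJ)/def2-SVP in the gas phase, in electronic energy, above the separated molecules. The blind forecast of 17.0 kcal/mol for the barrier in electronic energy above the separated molecules at ωB97M-V/def2-TZVP//B3LYP-D3(BJ)/def2-SVP in the gas phase turned out 2.2 kcal/mol too low.

Now ask where the count starts. The complex of the two partners is a starting point of its own, and from it the saddle point stands at a barrier of 24.3 kcal/mol at ωB97M-V/def2-TZVP//B3LYP-D3(BJ)/def2-SVP in the gas phase, in electronic energy, above the complex of the two partners. The gap between the two zeros can also be stated by itself. Counted from the complex of the two partners the barrier in electronic energy at B3LYP-D3(BJ)/def2-SVP in the gas phase is 7.2 kcal/mol higher than counted from the separated molecules. One caution: in a basis of this size each partner borrows the other's basis functions once the two are close, which lowers the complex and the transition state by a few kcal/mol against the separated molecules (basis-set superposition).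

Next comes the method. One set of structures, the saddle point and the minima on both sides as optimised at B3LYP-D3(BJ)/def2-SVP, gives a barrier in electronic energy above the separated molecules in the gas phase of 14.2 kcal/mol at B3LYP-D3(BJ)/def2-SVP, 13.4 kcal/mol at B3LYP-D3(BJ)/6-31G(d), 17.7 kcal/mol at PBE0-D3(BJ)/def2-TZVP, 18.1 kcal/mol at ωB97X-D/6-311+G(d,p) and 19.2 kcal/mol at ωB97M-V/def2-TZVP. Going from B3LYP-D3(BJ)/def2-SVP to B3LYP-D3(BJ)/6-31G(d)//B3LYP-D3(BJ)/def2-SVP, in electronic energy in the gas phase, moves the barrier, counted from the separated molecules, by 0.8 kcal/mol: the two values count as about the same. For the remaining two, going from B3LYP-D3(BJ)/def2-SVP to PBE0-D3(BJ)/def2-TZVP//B3LYP-D3(BJ)/def2-SVP, in electronic energy in the gas phase, raises the barrier, counted from the separated molecules, by 3.5 kcal/mol, and going from B3LYP-D3(BJ)/def2-SVP to ωB97X-D/6-311+G(d,p)//B3LYP-D3(BJ)/def2-SVP, in electronic energy in the gas phase, raises the barrier, counted from the separated molecules, by 3.9 kcal/mol.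

The medium comes last. With one solvent, going from the gas phase to a conductor-like polarizable continuum model of toluene at B3LYP-D3(BJ)/def2-SVP, in electronic energy, raises the barrier, counted from the separated molecules, by 2.7 kcal/mol, and going from the gas phase to the SMD (solvation model based on density) continuum model of toluene at B3LYP-D3(BJ)/def2-SVP, in electronic energy, raises the barrier, counted from the separated molecules, by 2.4 kcal/mol. With the other, going from the gas phase to a conductor-like polarizable continuum model of acetonitrile at B3LYP-D3(BJ)/def2-SVP, in electronic energy, raises the barrier, counted from the separated molecules, by 5.3 kcal/mol, and going from the gas phase to the SMD (solvation model based on density) continuum model of acetonitrile at B3LYP-D3(BJ)/def2-SVP, in electronic energy, raises the barrier, counted from the separated molecules, by 4.9 kcal/mol.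

Now see where the step leads. The step ends with a reaction energy of -32.5 kcal/mol at ωB97M-V/def2-TZVP//B3LYP-D3(BJ)/def2-SVP in the gas phase, in electronic energy, between the minima at the two ends of the path. It shows a reaction energy of -28.3 kcal/mol at B3LYP-D3(BJ)/def2-SVP in the gas phase, in electronic energy, between the minima at the two ends of the path. It carries a reaction energy of -38.7 kcal/mol at ωB97M-V/def2-TZVP//B3LYP-D3(BJ)/def2-SVP in the gas phase, in electronic energy, between the separate, relaxed molecules of the two sides. The blind forecast of -30.0 kcal/mol for the reaction energy in electronic energy between the separate, relaxed molecules of the two sides at ωB97M-V/def2-TZVP//B3LYP-D3(BJ)/def2-SVP in the gas phase turned out 8.7 kcal/mol too high.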